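Bonds to break in `O=[N+]([O-])[C:9]1=[CH:3][C@H:6]2O[C@@H:5]1[CH:2]=[CH:4]2>>O=[N+]([O-])[C:9]#[CH:3].o1[cH:6][cH:4][cH:2][cH:5]1`: C6-C3 and C5-C9; bonds to make between atoms not yet joined: none.

The step drawn here, read from left to right, is a retro-Diels-Alder loss of an alkyne from a 7-oxanorbornadiene to a furan.

Left side, one bicyclic molecule, `O=[N+]([O-])[C:9]1=[CH:3][C@H:6]2O[C@@H:5]1[CH:2]=[CH:4]2`: C5 and C6 are the bridgeheads, each with one hydrogen, and the ring oxygen is bonded to both. C5 is also bonded to C9 and C2, and C6 to C3 and C4. Two carbon pairs complete the other bridges, C9 and C3 joined by a double bond, C2 and C4 joined by another. The bicycle holds one six-membered all-carbon ring and two five-membered rings that each contain the oxygen.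

Right side, two molecules: nitroethyne, `O=[N+]([O-])[C:9]#[CH:3]`, and furan, `o1[cH:6][cH:4][cH:2][cH:5]1`. The furan ring consists of the oxygen, C6, C4, C2 and C5. In the drawing, C6-C4 rises to a double bond, C2-C5 rises to a double bond, and C4-C2 drops to a single bond. C9-C3 rises from a double to a triple bond. The two stereocentres drawn at C5 and C6 are gone in furan. C9 carries the nitro group, with a formal plus charge on nitrogen and a formal minus charge on one oxygen. C3 carries one hydrogen.

Only the level of the energy changes: the geometries are those of B3LYP-D3(BJ)/def2-SVP; reaction energies are differences between the separate, relaxed molecules of the two sides; the comparison is of electronic energies in the gas phase.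

This step's reaction energy is 22.4 kcal/mol at B3LYP/def2-SVP and 28.7 kcal/mol at B3LYP-D3(BJ)/def2-SVP: a shift of +6.3 kcal/mol.

Among the 242 steps counted for this class, the median shift is +7.0 kcal/mol and eight of ten fall between +5.5 kcal/mol and +10.2 kcal/mol; among those counted, this step lies inside that span.

As to a further step of the class, add 7.0 kcal/mol to its reaction energy at B3LYP/def2-SVP to estimate the one at B3LYP-D3(BJ)/def2-SVP, give or take 3.2 kcal/mol, that span's farthest reach from its median; what the margin covers is the shift's spread among the counted steps, not the error of either level.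

On this step: 22.4 kcal/mol plus 7.0 kcal/mol gives 29.4 kcal/mol; at B3LYP-D3(BJ)/def2-SVP the calculation gives 28.7 kcal/mol; the difference, 0.7 kcal/mol, is inside the margin.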